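`O=C1CC[N+:8](=[CH2:3])[N-:2]1.COB(OC)[CH:6]=[CH2:9]>>COB(OC)[C@H:6]1[N:2]2C(=O)CC[N:8]2[CH2:3][CH2:9]1`

`O=C1CC[N+:8](=[CH2:3])[N-:2]1.CN(C)C(=O)[CH:6]=[CH2:9]>>CN(C)C(=O)[C@H:6]1[N:2]2C(=O)CC[N:8]2[CH2:3][CH2:9]1`

The pair shown is made of two reactions of a single class: each time, from left to right as drawn, a 1,3-dipolar cycloaddition of an azomethine imine to an alkene.

Both reactions share one left-hand partner, `O=C1CC[N+:8](=[CH2:3])[N-:2]1`: a five-membered ring that contains the adjacent atoms N2 and N8, with a formal negative charge on N2 and a formal positive charge on N8, and with the methylene carbon C3 outside the ring, double-bonded to N8. The second left-hand partner is the alkene `COB(OC)[CH:6]=[CH2:9]` in the dimethoxyboryl member and the alkene `CN(C)C(=O)[CH:6]=[CH2:9]` in the dimethylcarbamoyl member; in each, C6 and C9 are the doubly bonded carbons, and C9 is the methylene end. The right-hand side of each reaction is a single molecule: `COB(OC)[C@@H:6]1[CH2:9][CH2:3][N:8]2CCC(=O)[N:2]12` for the dimethoxyboryl member and `CN(C)C(=O)[C@@H:6]1[CH2:9][CH2:3][N:8]2CCC(=O)[N:2]12` for the dimethylcarbamoyl member. Two bonds form, C3-C9 and N2-C6, closing a second five-membered ring of N2, N8, C3, C9 and C6. C3-N8 and C9-C6 each drop to a single bond, and the formal charges on N2 and N8 are gone. The one group changed is the substituent on C6, dimethoxyboryl in one member and dimethylcarbamoyl in the other. On both sides of each reaction it sits directly on C6, an atom whose bonds change.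

Lower means further towards the negative; at 1.0 kcal/mol or less apart, two reaction energies are too close to call; reactants and products keep their gas-phase structures, and the solvent model is applied to these in a single-point calculation; the reaction energies compared are electronic ones, from the single level B3LYP-D3(BJ)/def2-SVP; either member's reaction energy is a difference between the separate, relaxed molecules of the two sides: right-hand side less left-hand side.

In the gas phase the reaction energy of the dimethoxyboryl member is -44.8 kcal/mol and that of the dimethylcarbamoyl member -46.0 kcal/mol; the two differ by 1.2 kcal/mol, with the dimethylcarbamoyl member the lower.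

The dimethoxyboryl member's reaction energy in a conductor-like polarizable continuum model of acetonitrile amounts to -36.4 kcal/mol, the dimethylcarbamoyl member's to -36.2 kcal/mol; with a difference of 0.2 kcal/mol no lower member is named.

Run the dimethylcarbamoyl member's reaction forwards and the dimethoxyboryl member's backwards, on paper: the energy of that exchange is the dimethylcarbamoyl member's reaction energy less the dimethoxyboryl member's.

As the medium changes, the dimethoxyboryl member's reaction energy shifts by +8.4 kcal/mol, the dimethylcarbamoyl member's by +9.8 kcal/mol; the difference between the two changes by 1.4 kcal/mol, from -1.2 kcal/mol to +0.2 kcal/mol.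

For this class the count runs over 288 pairs, which draw on 303 reactions: this change of medium shifts a reaction energy by 5.5 kcal/mol and the difference within a pair by 0.8 kcal/mol, median sizes; in eight pairs out of ten the difference changes by at most 1.6 kcal/mol; ranking is possible in the gas phase for 200 pairs: in the conductor-like model of acetonitrile the ranking comes out the same in 165, opposite in 3, too close to call in 32; this pair is one of the pairs counted for the class.

Given a further pair from this class, estimate the difference in the conductor-like model of acetonitrile by the one in the gas phase; eight times out of ten the two lie within 1.6 kcal/mol; the lower member stays the lower in 165 of 200 pairs that can be ranked; for a single reaction energy the median shift is 5.5 kcal/mol: at least twice a difference's 0.8 kcal/mol; what is measured is the change of medium, not the error of the continuum model.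

This pair's own difference changes by 1.4 kcal/mol between the two settings, within the rule's 1.6 kcal/mol; the ranking that can be given in the gas phase, with the dimethylcarbamoyl member lower, is too close to call in the conductor-like model of acetonitrile.

How often such an estimate holds was counted on some computed cases of the class; for further cases it may hold less often.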